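`CCC(=O)/[CH:3]=[CH:9]/[CH2:4][O:6][CH:8]=[CH2:2]>>CCC(=O)[C@@H:3]([CH2:2][CH:8]=[O:6])[CH:9]=[CH2:4]`

`N#CC/[CH:3]=[CH:9]/[CH2:4][O:6][CH:8]=[CH2:2]>>N#CC[C@@H:3]([CH2:2][CH:8]=[O:6])[CH:9]=[CH2:4]`

The pair shown is made of two reactions of a single class: from left to right as drawn, a Claisen-type [3,3]-sigmatropic rearrangement of an allyl vinyl or allyl aryl ether, sulfide or amine each time.

The propanoyl member and the cyanomethyl member share one reacting chain, C2, C8, O6, C4, C9, C3, and both make and break the same bonds. On the left-hand side of each stands an open-chain ether: oxygen O6 links C8 of a vinyl unit, whose methylene end is C2, to C4 of an allyl unit, whose other end is the alkene carbon C3. On the right-hand side stands an open-chain compound with the ether oxygen gone, with an aldehyde at C8 and a terminal alkene at C9 and C4. A new bond C2-C3 forms, and O6-C4 breaks. C8-O6 rises to a double bond, and C4-C9 rises to a double bond. C2-C8 drops to a single bond, and C9-C3 drops to a single bond. The one group changed is the group on C3: a propanoyl group, bonded through its carbonyl carbon, in the propanoyl member, and a cyanomethyl group, bonded through its methylene carbon, in the cyanomethyl member. On both sides of each reaction this group sits directly on C3, an atom whose bonds change.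

For both members the reaction energy is taken between the reactant and the product, each at its lowest located minimum, right-hand side less left-hand side; reactants and products keep their gas-phase structures, and the solvent model is applied to these in a single-point calculation; two reaction energies within 1.0 kcal/mol of each other are too close to call; otherwise the more negative one is named as the lower; neither the kind of energy nor the level changes: each number is an electronic reaction energy at B3LYP-D3(BJ)/def2-SVP.

The reaction energies in the gas phase are -15.0 kcal/mol (the propanoyl member) and -17.5 kcal/mol (the cyanomethyl member): the cyanomethyl member is lower in reaction energy by 2.5 kcal/mol.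

For the reaction energy in a conductor-like polarizable continuum model of toluene the calculation returns -15.2 kcal/mol for the propanoyl member and -17.5 kcal/mol for the cyanomethyl member; the two differ by 2.3 kcal/mol, with the cyanomethyl member the lower.

Subtracting the propanoyl member's reaction energy from the cyanomethyl member's gives the energy of a formal exchange: the cyanomethyl member's reaction forwards, the propanoyl member's backwards.

From the gas phase to the conductor-like model of toluene, -0.2 kcal/mol is the shift of the propanoyl member's reaction energy and 0.0 kcal/mol that of the cyanomethyl member's; the difference between the two changes by 0.2 kcal/mol, from -2.5 kcal/mol to -2.3 kcal/mol.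

Within the class (1,477 counted pairs from 1,515 reactions), 0.3 kcal/mol is the median size of a difference's change, 0.6 kcal/mol that of a reaction energy's shift; in eight pairs out of ten the change is 0.6 kcal/mol or less; ranking is possible in the gas phase for 1,083 pairs: in the conductor-like model of toluene the ranking comes out the same in 1,015, opposite in none, too close to call in 68; this pair is part of that count.

For one more pair from the class, the difference in the gas phase is kept as the estimate in the conductor-like model of toluene, with 0.6 kcal/mol either way covering eight cases out of ten; in 1,015 of the 1,083 ranked pairs the lower member stays the same; one reaction energy alone shifts by 0.6 kcal/mol in the median, at least double the 0.3 kcal/mol of a difference; the accuracy of the continuum model is not what these counts test.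

This pair's own difference changes by 0.2 kcal/mol between the two settings, within the rule's 0.6 kcal/mol; in the gas phase as in the conductor-like model of toluene, the lower reaction energy belongs to the cyanomethyl member.

How often such an estimate holds was counted on some computed cases of the class; for further cases it may hold less often.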